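Which bonds have to be made and broken, and between which named atoms, in `COC(OC)[CH2:3][CH2:7][O:1][CH:8]=[O:9]>>COC(OC)[CH:3]=[CH2:7].[O:1]=[CH:8][OH:9]`?

As drawn, from left to right, this step is an ester pyrolysis (syn elimination of an acid from a carboxylic or carbonic ester).

What is the starting molecule? The reactant `COC([CH2:3][CH2:7][O:1][CH:8]=[O:9])OC` is the formate ester of a three-carbon alcohol that ends in a dimethyl acetal. Its chain runs from the acetal carbon through C3 and C7 to the ester oxygen O1, which is joined to the formyl carbon C8. C8 bears one hydrogen and a double bond to O9.

What sits at the reacting atoms? C3 bears H3, a second hydrogen and the acetal carbon, and it is joined to C7. C7 bears two hydrogens and stands between C3 and O1. The acetal carbon bears one hydrogen and two methoxy groups, and none of its bonds changes in this step.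

Which bonds change? One bond forms and two break: H3-O9 forms, H3-C3 breaks and C7-O1 breaks. Three others change their order: C3-C7 rises to a double bond, O1-C8 rises to a double bond and C8-O9 drops to a single bond.

Which atoms take part? H3, C3, C7, O1, C8 and O9 are the reacting atoms, and at the saddle point they form a ring of six atoms.

What comes out? The step gives two molecules. One is the alkene `[CH2:7]=[CH:3]C(OC)OC`, with the acetal group on C3 and a methylene end at C7. The other is formic acid, `[O:1]=[CH:8][OH:9]`, in which O9 now bears the former H3.

Counted from the reactant at its lowest located minimum: electronic energies, gas phase, geometries from B3LYP-D3(BJ)/def2-SVP throughout.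

This step's barrier is 53.8 kcal/mol at M06-2X/def2-TZVP and 51.5 kcal/mol at ωB97M-V/def2-TZVP: it moves by -2.3 kcal/mol.

Among the 151 steps of its class computed alike the median move is -2.5 kcal/mol; between -2.8 kcal/mol and -1.5 kcal/mol lie eight of ten: this step lies inside that span.

The barrier at M06-2X/def2-TZVP with the class's median added came within 1.0 kcal/mol of the barrier at ωB97M-V/def2-TZVP in eight of ten or more of these steps: allow for as much on a next step of the class.

This step's own sum, 51.3 kcal/mol, misses its barrier at ωB97M-V/def2-TZVP by 0.2 kcal/mol: within the allowance; taken as it is, the barrier at M06-2X/def2-TZVP misses that at ωB97M-V/def2-TZVP by 2.3 kcal/mol; this step is itself among the 151 steps counted.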